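The question is which bonds change in this step, between which atoms, and how high its barrier is. In the reaction as drawn, `CCOC(=O)[C:3]1=[CH:6][CH:9]=[CH:4][C@@:8]1(C)[C:7](=O)OC>>CCOC(=O)[C:3]1=[C:8](C)[C@H:4]([C:7](=O)OC)[CH:9]=[CH:6]1`, C8 is the one ring carbon with four single bonds: it bears a methyl group and C7, the carbonyl carbon of a methyl ester group, and it is the stereocentre of the reactant. On one side of C8 stands C3, which bears an ethyl ester group and a double bond to C6. On the other side stands C4, which bears a hydrogen and a double bond to C9. C6 and C9 each bear a hydrogen, and C9-C6 is drawn as a single bond. As drawn, from left to right, this step is a [1,5]-sigmatropic shift of an acyl group around a cyclopentadiene ring. The acyl group is the methyl ester group, attached through C7. The C7-C8 bond breaks and the new C7-C4 bond forms, so C7 leaves C8 for its ring neighbour C4, and the ester group stays whole. Within the ring, C8-C3 rises to a double bond and C9-C6 rises to a double bond, while C4-C9 drops to a single bond and C6-C3 drops to a single bond. The ethyl ester group stays on C3, the methyl group stays on C8, and each hydrogen stays on its carbon. In the product, `CCOC(=O)[C:3]1=[C:8](C)[C@H:4]([C:7](=O)OC)[CH:9]=[CH:6]1`, C4 bears the methyl ester group and its hydrogen and is the new stereocentre, and C8 is a carbon of a ring double bond. Both barriers are electronic energies in the gas phase, counted from the reactant at its lowest located minimum, on geometries from B3LYP-D3(BJ)/def2-SVP. From B3LYP-D3(BJ)/def2-SVP to B3LYP-D3(BJ)/def2-TZVP this step's barrier goes from 29.5 kcal/mol to 29.7 kcal/mol: by +0.2 kcal/mol. For that change the class's median is +0.3 kcal/mol over 60 steps computed alike; eight of ten lie between -0.4 kcal/mol and +1.1 kcal/mol; this step lies inside that span. A small median move, +0.3 kcal/mol: on a next step of this class computed alike allow for 0.8 kcal/mol around the barrier at B3LYP-D3(BJ)/def2-SVP with the median added: so near the sum came to the barrier at B3LYP-D3(BJ)/def2-TZVP in eight of ten or more of these steps. Held against this step: the sum, 29.8 kcal/mol, lies 0.1 kcal/mol from the barrier at B3LYP-D3(BJ)/def2-TZVP, 29.7 kcal/mol: inside the allowance.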